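Bonds to make and break, labels as in `CC(C)(C)[CH:1]=[C:6]=O.FC=[C:3]=[O:4]>>CC(C)(C)[C@H:1]1[C:6](=O)[O:4]/[C:3]1=C/F`: C1-C3 forms and C6-O4 forms, and nothing breaks outright. C1-C6 drops to a single bond, and C3-O4 drops to a single bond. The bookkeeping is two new bonds, paid for by two double bonds that turn single.

Note to self: read the partners one at a time. The tert-butyl ketene is `CC(C)(C)[CH:1]=[C:6]=O`. C1 carries the tert-butyl group and one hydrogen and is double-bonded to C6, and C6 is also double-bonded to an oxygen with no label. The other ketene is `[O:4]=[C:3]=CF`. C3 is double-bonded to O4 on one side and to a carbon bearing fluorine and hydrogen on the other.

The two partners do not give up the same kind of double bond. The tert-butyl ketene gives up a carbon-carbon one, C1-C6, and the fluorine-bearing ketene gives up a carbon-oxygen one, C3-O4. C6 keeps its double bond to the unlabelled oxygen, and C3 keeps its double bond to the fluorine-bearing carbon.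

Now follow the atoms into `CC(C)(C)[C@H:1]1[C:6](=O)[O:4]/[C:3]1=C/F`. C1 is joined to C6 and C3, and O4 is joined to C3 and C6. That closes a four-membered ring of three carbons and one oxygen, running C1, C3, O4, C6 and back to C1. Around the ring, the pair C1 and C6 comes from one partner, the pair C3 and O4 comes from the other, and each pair stays bonded. The ring is a lactone, with C6 as its carbonyl carbon and O4 as its ring oxygen. C1 now has four different substituents, and the product is drawn with a defined configuration there and a defined geometry at the exocyclic double bond on C3.

The calculation treats all of this as one step with one saddle point, and the height of that saddle point is the question.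

No structure was relaxed in a solvent: each number there rests on single points at the gas-phase geometries and is set against the gas phase; energies are electronic, at B3LYP-D3(BJ)/def2-SVP, the barrier counted from the complex of the two partners; 0.5 kcal/mol or less counts as about the same.

The calculation gives this step a barrier of 13.0 kcal/mol in the gas phase.

In the conductor-like model acetonitrile lowers the barrier by 5.1 kcal/mol and toluene lowers it by 2.7 kcal/mol.

In SMD acetonitrile lowers the barrier by 4.8 kcal/mol and toluene lowers it by 2.1 kcal/mol.

Between the conductor-like model and SMD the barrier differs most for toluene: by 0.6 kcal/mol, SMD's being the higher.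

The charges are IAO charges.

The labelled atoms as drawn are C1, the carbon bearing the tert-butyl group, C6, the carbonyl carbon of that ketene, and C3 and O4, the carbonyl carbon and oxygen of the fluorine-bearing ketene; at them C1-C3 forms, C6-O4 forms, C1-C6 drops to a single bond and C3-O4 drops to a single bond.

The labelled atoms bear 0.12 e more charge, whatever its sign, at the transition state than at the reactant end of the path.

Of every 100 steps computed alike whose labelled atoms bear over 0.10 e more charge, signs aside, at the transition state, acetonitrile in the conductor-like model lowers the barrier in 73, leaves it about the same in 20 and raises it in 7: this step is one of the 73 with the lower barrier; in SMD acetonitrile lowers this step's barrier.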